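What sits on the ring atoms of `CO[C@H:8]1[CH2:2][N:3](C)[C:9]1=O`? The ring holds four atoms: C8, C2, N3 and C9. C8 carries a methoxy group and one hydrogen, and it is the one stereocentre drawn. C2 is a methylene carbon. N3 carries a methyl group and has no hydrogen. C9 is a carbonyl carbon, joined to both C8 and N3, with its oxygen outside the ring. The reaction as drawn is `CO[C@H:8]1[CH2:2][N:3](C)[C:9]1=O>>CO[CH:8]=[CH2:2].C[N:3]=[C:9]=O`. As drawn, from left to right, this step is a [2+2] cycloreversion of a beta-lactam to an alkene and an isocyanate.

Which bonds of the ring are lost? Two bonds break: C8-C9 and C2-N3. These two share no atom.

What becomes of the two remaining ring bonds? C8-C2 rises to a double bond, and N3-C9 rises to a double bond. The one reactant molecule becomes two product molecules, and neither of them has a ring.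

What does each reacting atom bear in the products? In `CO[CH:8]=[CH2:2]`, C8 bears the methoxy group and one hydrogen, and it is a stereocentre no longer; C2 is now a terminal methylene end. In `C[N:3]=[C:9]=O`, N3 bears the methyl group and a double bond to C9 as its only two connections. C9 now has two double bonds, one to N3 and one to its oxygen.

In this class one molecule passes through the saddle point; level, geometries and harmonic frequencies: B3LYP-D3(BJ)/def2-SVP, gas phase; both barriers count from the reactant at its lowest located minimum. The energy that vibrations keep at absolute zero, the zero-point energy, differs between starting point and saddle point: that difference is added. A correction of -3.0 kcal/mol leads from 57.8 kcal/mol in electronic energy to 54.8 kcal/mol with zero-point energy. Over 43 counted reactions of the class: a median of -3.3 kcal/mol, -3.5 kcal/mol to -2.5 kcal/mol for four in five. For a further reaction of the class: its electronic barrier less 3.3 kcal/mol, margin 0.8 kcal/mol: enough in at least four of five counted reactions. Here: 54.5 kcal/mol with the median correction, 54.8 kcal/mol by the calculation: 0.3 kcal/mol apart, inside the margin.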